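A: Here is the problem. Take the ring contraction `O=[c:5]1o[cH:3][c:6](O)[nH:2]1>>[H]/[N:2]=[C:6](\O)[CH:3]1O[C:5]1=O`. How high is the barrier, and what is the reaction energy? The convention in which both are wanted comes next.

The RGD1 data set reports no path followed from this saddle point at a DFT level; it assigned the saddle point to this reaction with a trained classifier. The saddle point and the energies are the set's: electronic energies at B3LYP-D3/TZVP in the gas phase, each side as the set optimised it. Ours, at B3LYP-D3(BJ)/def2-SVP on the set's geometries, are the bond orders (Wiberg, IAO basis) and the IAO charges.

B: Read the structures for me. What is bonded to what?

A: The reactant is a five-membered ring. In it C5 carries the carbonyl oxygen and is bonded to N2 and to the ring oxygen, and that oxygen is bonded to C3. C6 bears the hydroxyl group and sits between C3 and N2. In the product, C3, the ring oxygen and C5 make a three-membered ring, and N2 stands outside it.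

B: Which bonds change, then?

A: C5-C3 forms and N2-C5 breaks. As drawn, N2-C6 rises to a double bond and C6-C3 drops to a single bond.

B: What kind of transition state is that?

A: The reacting atoms N2, C5, C3 and C6 form a ring of four atoms there.

B: How long are the two changing bonds at the saddle point?

A: The optimised structure has 1.81 Å for C5-C3 and 1.97 Å for N2-C5 at the transition state.

B: Which of the two has come further?

A: On that comparison: N2-C5 is further along than C5-C3 at the transition state. In shares, C5-C3 has made 40% of its change in bond order at the transition state, and N2-C5 has made 65% of its change in bond order.

B: How high is the climb?

A: The calculation finds a barrier above the reactant that comes to 68.6 kcal/mol.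

B: And the balance between the two sides?

A: The computed result is a reaction energy that comes to 24.6 kcal/mol.

B: What about the way back?

A: For the back reaction there is a reverse barrier above the product that comes to 44.0 kcal/mol.

Answer: a barrier of 68.6 kcal/mol above the reactant at B3LYP-D3/TZVP; a reaction energy of 24.6 kcal/mol at B3LYP-D3/TZVP.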